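The aldehyde `c1cc(C[CH:3]=[O:2])co1` carries one hydrogen and one methylene on its carbonyl carbon C3, and that methylene links C3 to a furan ring, at a ring carbon one atom removed from the ring oxygen. The carbonyl oxygen O2 bears no further group. Its partner `C1CC12[CH:6]=[CH:9][CH:8]=[CH:5]2` is a five-membered carbocycle with two double bonds, C6-C9 and C8-C5, joined through C9-C8. The fifth ring atom stands between C5 and C6 and is also a member of a cyclopropane. C5 and C6 each carry one hydrogen and sit right beside this spiro carbon.

The reaction as drawn is `C1CC12[CH:6]=[CH:9][CH:8]=[CH:5]2.c1cc(C[CH:3]=[O:2])co1>>c1cc(C[C@H:3]2[C@H:6]3C4(CC4)[C@H:5]([CH:8]=[CH:9]3)[O:2]2)co1`. Two bonds form, C6-C3 and C5-O2, and a new six-membered ring closes through C3, O2, C5, C8, C9 and C6. C3-O2 drops to a single bond. C6-C9 drops to a single bond, C8-C5 drops to a single bond, and C9-C8 rises to a double bond. The spiro carbon becomes a one-carbon bridge between C5 and C6 and stays in its cyclopropane, while the methylene and the furan stay on C3.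

Both paths make these same bonds, and the fork between them goes by name: the exo path gives `C1=C[C@H]2[C@H](Cc3ccoc3)O[C@@H]1C21CC1` and the endo path gives `C1=C[C@H]2O[C@@H](Cc3ccoc3)[C@@H]1C21CC1`. These two products share one connectivity and differ in the arrangement at their stereocentres. On both paths the reacting atoms form a ring of six atoms at the transition state.

The forecaster reasoned that with no conjugating group on C3 the choice would fall to the surroundings of the furylmethyl group. The forecaster pictured one ring methylene of the cyclopropane projecting over the approaching aldehyde. An exo substituent would then sit beside that methylene and its hydrogens. An endo substituent should lie beneath the C8-C9 double bond, with room for the flexible methylene to turn the furan toward the diene. The forecaster thought that this contact would reward endo and that the cyclopropane would penalise exo beyond what a plain bridge would do. The forecaster expected that the endo transition state would lie below the exo one and guessed a size for the gap.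

Unless something else is named, barriers are counted from the separated molecules and given in electronic energy, in the gas phase, at ωB97M-V/def2-TZVP//B3LYP-D3(BJ)/def2-SVP. Now the order of the two barriers. The blind forecast that the endo path would have the lower barrier holds: the barrier in electronic energy above the separated molecules at ωB97M-V/def2-TZVP//B3LYP-D3(BJ)/def2-SVP in the gas phase on the endo path, 21.2 kcal/mol, is lower than that on the exo path, 23.8 kcal/mol. As to the size of the separation, the blind forecast of 1.5 kcal/mol for the gap by which the endo path would lie below the other, both barriers taken in electronic energy above the separated molecules at ωB97M-V/def2-TZVP//B3LYP-D3(BJ)/def2-SVP in the gas phase, came out 1.1 kcal/mol too small, which counts as a hit.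

The endo path is favoured over the exo path, of the paths computed. Read as a gap between the two paths, the barrier in electronic energy above the separated molecules at ωB97M-V/def2-TZVP//B3LYP-D3(BJ)/def2-SVP in the gas phase of the endo path lies 2.6 kcal/mol below that of the exo path.

What, in the transition states themselves, can be set beside that gap? By bond order is meant the Wiberg bond order in the IAO basis, at B3LYP-D3(BJ)/def2-SVP. The two bonds under discussion are C6-C3 and C5-O2, and each path is taken in turn. At the exo transition state, C5-O2 is less advanced than C6-C3. On the other path, C6-C3 is further along than C5-O2 at the endo transition state. As for the position on the reaction coordinate, the transition state is central in both paths. Set side by side, the two paths are about the same in the C6-C3 distance, the C5-O2 distance, the mean share of their change in bond order that the two forming bonds have made and the synchronicity, all at the transition state.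

The products are the next point of comparison. For these two bicyclic structures, the reaction energy in electronic energy between the separate, relaxed molecules of the two sides at ωB97M-V/def2-TZVP//B3LYP-D3(BJ)/def2-SVP in the gas phase on the exo path, -8.4 kcal/mol, and that on the endo path, -8.9 kcal/mol, are about the same. A second pair of barriers stands beside the first: the barrier in electronic energy above the separated molecules at B3LYP-D3(BJ)/def2-SVP in the gas phase on the exo path, 20.2 kcal/mol, is higher than that on the endo path, 17.9 kcal/mol.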